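`COC(=O)CC[C@H:8]([CH3:2])[N+:6](C)(C)[O-:3]`

At the reacting centre of the reactant, C8 carries the positively charged nitrogen N6, and N6 carries O3, the oxygen with the negative formal charge. Next to C8 stands C2, a methyl carbon, and H2 is one of its three hydrogens. The step as drawn is `COC(=O)CC[C@H:8]([CH3:2])[N+:6](C)(C)[O-:3]>>COC(=O)CC[CH:8]=[CH2:2].C[N:6](C)[OH:3]`. As drawn, from left to right, this step is a Cope elimination. The reactant `COC(=O)CC[C@H:8]([CH3:2])[N+:6](C)(C)[O-:3]` is a single amine oxide with two further methyl groups on N6 and, on C8, a chain of two methylene groups ending in a methyl ester. C8 is drawn as a stereocentre, with one hydrogen of its own. The product side holds two molecules. One is the unsaturated ester `[CH2:2]=[CH:8]CCC(=O)OC`, whose terminal alkene is made up of C8 and C2, with C2 as a methylene end. The other is the hydroxylamine `C[N:6](C)[OH:3]`, in which O3 is a hydroxyl oxygen on N6. One bond is new: H2-O3. Two are gone: H2-C2, which leaves C2 with two hydrogens, and C8-N6, which parts the ester fragment from the nitrogen fragment. C2-C8, single in the reactant, rises to a double bond. Both formal charges are absent on the product side, where N6 and O3 are neutral as drawn, and C8 is no longer a stereocentre. Throughout this class one molecule becomes two; a reaction energy here is the product side's energy less the reactant side's, taken between the separate, relaxed molecules of the two sides; everything here is at B3LYP-D3(BJ)/def2-SVP in the gas phase, the geometries and harmonic frequencies too; free energies are for ideal gases at 298.15 K, each species at 1 atm; the entropy term of a correction is minus that temperature times the change of entropy, so a loss of entropy gives it a plus sign. The correction of this step is -17.1 kcal/mol: its reaction energy is 9.5 kcal/mol in electronic energy and -7.6 kcal/mol in free energy. One molecule ends as two, so vibration has turned into free motion: the entropy term alone comes to -14.3 kcal/mol; the rest of the correction, -2.8 kcal/mol, is zero-point energy and thermal enthalpy. For the 8,900 computed steps of whatever class in which one molecule becomes two, the largest with 27 non-hydrogen atoms, -15.2 kcal/mol is the median correction, and from -17.1 kcal/mol to -13.4 kcal/mol lie four in five; where no class is known, the rule by the count of molecules serves: take 15.2 kcal/mol off the electronic reaction energy and keep a margin of 1.9 kcal/mol. The margin is too narrow for some kinds of splitting, though, which take off about 18 kcal/mol. Counting this class alone, 86 steps give a median correction of -17.2 kcal/mol, four in five between -18.5 kcal/mol and -16.3 kcal/mol; this step lies inside that range. Knowing the class sharpens the estimate: take 17.2 kcal/mol off the electronic reaction energy of a further step to reach the one in free energy, margin 1.3 kcal/mol (how far that range reaches from its median: at least four in five of the counted steps stay within that margin); such a margin covers the correction alone and says nothing of how accurate either reaction energy is. Here the rule by the count of molecules yields -5.7 kcal/mol and the calculation -7.6 kcal/mol: a gap of 1.9 kcal/mol, inside that rule's margin of 1.9 kcal/mol. The class's rule yields 9.5 kcal/mol less 17.2 kcal/mol, that is -7.7 kcal/mol, and leaves 0.1 kcal/mol to the computed -7.6 kcal/mol: inside the class's margin of 1.3 kcal/mol; the nearer estimate is the class's.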